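What could the forecaster see, and what was hidden from it? It saw the two drawn molecules, the list of bonds that change, and the question. It saw no number of the calculation. To name the molecules: partner A is `COC(=O)[CH:7]=[N+:9]=[N-:6]`, which bears N6, C7 and N9, and partner B is `[CH2:3]=[CH:5]SC`, which bears C3 and C5. In the drawing the ester group stands on C7 and the methylthio group stands on C5. Two new bonds close a ring of five atoms: C7-C5 forms and N6-C3 forms. The whole step is `COC(=O)[CH:7]=[N+:9]=[N-:6].CS[CH:5]=[CH2:3]>>COC(=O)[C@@H:7]1[N:9]=[N:6][CH2:3][C@H:5]1SC`.

How did the forecaster get from these drawings to lengths? The forecaster reasoned that the ester group would pull density out of the diazo unit and make N6 the electrophilic end. It reasoned that the methylthio group would push density onto C3 and make that carbon the nucleophilic end of the alkene. The contact of N6 with C3 should therefore be the stronger one, and the bond between C7 and C5 was expected to stay the longer of the two at the saddle point.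

How did it reach a barrier? The forecaster argued that such a polarised pair should react readily. It also thought that the cost of locking two molecules into a ring would be paid from the complex, and that the substituents would help only a little. With one bond further on than the other, the forecaster pictured a transition state midway between the two ends, and its guess was central.

What must be known to test this? The geometry comes before anything else. The calculation gives a saddle point with C7-C5 at 2.25 Å and N6-C3 at 2.12 Å at the transition state, and it carries a single imaginary frequency of 476i cm-1. Lengths alone leave open how far each bond has come, and that needs a convention: the charges are IAO charges and the bond orders are of Wiberg's kind, in the IAO basis, at B3LYP-D3(BJ)/def2-SVP. By that count, the bond order of C7-C5 at the transition state, 0.35, and that of N6-C3, 0.39, are about the same. On the timing, along the path N6-C3 and C7-C5 change together. How much charge passes between the molecules? The calculation finds a net charge of -0.01 e on partner A at the transition state.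

How high is the climb? A second convention is due: unless something else is named, an energy here is a free energy (low modes after Grimme, 1 M) at ωB97M-V/def2-TZVP on geometries from B3LYP-D3(BJ)/def2-SVP in the gas phase, and a barrier is counted from the complex of the two partners. The calculation gives a 27.2 kcal/mol barrier in free energy (low modes after Grimme, 1 M) above the complex of the two partners at ωB97M-V/def2-TZVP//B3LYP-D3(BJ)/def2-SVP in the gas phase. Where does the cost sit? In the split of the electronic barrier, the electronic distortion energy of partner B at B3LYP-D3(BJ)/def2-SVP in the gas phase, 8.5 kcal/mol, is smaller than that of partner A, 24.9 kcal/mol.

Now the guesses, one at a time. On the carbon-carbon contact: the blind forecast of 2.45 Å for C7-C5 at the transition state came out 0.20 Å too long. On the nitrogen-carbon contact: the forecast of 2.15 Å for N6-C3 came out 0.03 Å too long, which counts as a hit. On the height: the blind forecast of 22.0 kcal/mol for the barrier in free energy (low modes after Grimme, 1 M) above the complex of the two partners at ωB97M-V/def2-TZVP//B3LYP-D3(BJ)/def2-SVP in the gas phase came out 5.2 kcal/mol too low. On the place of the saddle point along the path: the blind forecast that the transition state would be central does not hold: the saddle point is early.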